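Which groups sit on or next to the reacting atoms of `CO[C@H:6]1[CH:3]=[C:5](C2CC2)[C:7]1=O>>CO/[CH:6]=[CH:3]\[C:5](C1CC1)=[C:7]=O`?

As drawn, from left to right, this step is an electrocyclic ring opening of a cyclobutenone to a vinylketene.

C6 carries a methoxy group and one hydrogen, and it is a stereocentre in the reactant. C5 carries a cyclopropyl group, C3 carries one hydrogen, and C7 is the carbonyl carbon.

What is the reactant? It is a four-membered carbon ring made up of C6, C3, C5 and C7, with a ketone at C7 and a carbon-carbon double bond between C3 and C5.

What is the product? It is an open chain. C7 now stands at its end, with a double bond to C5 and a double bond to its oxygen, which makes the ketene unit. C6 is a vinyl carbon bearing the methoxy group.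

Which bonds change? C7-C6 breaks, and no new bond forms between separate atoms. C3-C6 rises to a double bond, C5-C3 drops to a single bond, and C7-C5 rises to a double bond.

What does the drawing fix at the new double bond? Across C3-C6, the methoxy group and C5 stand on the same side.

A solvent model enters by single points alone, on the geometries optimised in the gas phase; the zero of every barrier is the reactant at its lowest located minimum; one level serves throughout, B3LYP-D3(BJ)/def2-SVP, and the energies are electronic.

In the gas phase this step's barrier is 32.9 kcal/mol; in a conductor-like polarizable continuum model of acetonitrile it is 33.4 kcal/mol: a change of +0.5 kcal/mol.

Among the steps counted for the class, 919 in all, the median shift of the barrier is +1.4 kcal/mol; eight of ten lie between +0.4 kcal/mol and +2.1 kcal/mol; this step is one of the counted; it lies within that span.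

As for a further step of this class, the class's rule gives that step's barrier in the conductor-like model of acetonitrile as the one in the gas phase plus 1.4 kcal/mol; the margin that goes with the estimate is 1.0 kcal/mol, the span's greatest distance from the median; the margin tells how well the one medium's barrier can stand in for the other's, nothing on the continuum model's accuracy; at 1.0 kcal/mol the margin is over half of the median's 1.4 kcal/mol: the rule says which way the barrier shifts rather than how far.

Taking this step as the case, 32.9 kcal/mol plus 1.4 kcal/mol is 34.3 kcal/mol, beside 33.4 kcal/mol computed in the conductor-like model of acetonitrile; the two lie 0.9 kcal/mol apart, inside the margin; with nothing added the gap would be 0.5 kcal/mol: on this step the rule does worse than leaving the barrier as it is.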